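Both molecules carry the same reacting frame and differ in what else sits on boron. In `CC[B:2](CC)[CH2:4][C:3](C)=[O:7]` B2 bears two ethyl groups; in `C[C:3](=[O:7])[CH2:4][B:2](c1ccoc1)c1ccoc1` it bears two 3-furyl rings, each attached through a ring carbon. Each 3-furyl ring has five atoms, one of them oxygen. The rest is common to both: B2 is bonded to the methylene carbon C4, and C4 to the carbonyl carbon C3, which carries a methyl group and the oxygen O7. The step as drawn for the ethyl member is `CC[B:2](CC)[CH2:4][C:3](C)=[O:7]>>CC[B:2](CC)[O:7][C:3](C)=[CH2:4]`. B2-O7 forms and B2-C4 breaks, while C4-C3 rises to a double bond and C3-O7 drops to a single bond. The 3-furyl member ends in `[CH2:4]=[C:3](C)[O:7][B:2](c1ccoc1)c1ccoc1`. The groups that differ stand directly on B2, an atom that gains one bond and loses another in this step.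

The forecaster reasoned that the barrier should depend on how readily boron would accept the oxygen lone pair and tolerate the density arriving there. The forecaster argued that ethyl groups would push density toward boron and make it a weaker acceptor. It expected the 3-furyl rings to pull density from boron and, probably mistakenly, to share incoming charge through their pi systems; these electron-rich rings are pi donors toward boron and withdraw only inductively. On the forecaster's premise, the contact between oxygen and boron should then be stronger at the transition state. The forecaster concluded that the 3-furyl member would have the lower barrier, and it guessed the size of the gap.

Barriers are counted from the reactant at its lowest located minimum; unless something else is named they are given in electronic energy, in the gas phase, at ωB97M-V/def2-TZVP//B3LYP-D3(BJ)/def2-SVP. On the direction of the effect, the blind forecast that the 3-furyl member would have the lower barrier does not hold: the barrier in electronic energy above the reactant at its lowest located minimum at ωB97M-V/def2-TZVP//B3LYP-D3(BJ)/def2-SVP in the gas phase for the 3-furyl member, 14.0 kcal/mol, is higher than that for the ethyl member, 7.9 kcal/mol. The blind forecast of 2.5 kcal/mol for the gap by which the 3-furyl member would lie below the other, both barriers taken in electronic energy above the reactant at its lowest located minimum at ωB97M-V/def2-TZVP//B3LYP-D3(BJ)/def2-SVP in the gas phase, came out 8.6 kcal/mol too large. For the pair, the barrier in electronic energy above the reactant at its lowest located minimum at ωB97M-V/def2-TZVP//B3LYP-D3(BJ)/def2-SVP in the gas phase of the 3-furyl member lies 6.1 kcal/mol above that of the ethyl member.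

The question now moves to the transition states themselves. The change sits on B2, and the two bonds made and broken at that atom are the ones to look at. Bond orders are Wiberg bond orders in the IAO basis, at B3LYP-D3(BJ)/def2-SVP. The two members are about the same in the B2-O7 distance, the B2-C4 distance, the mean share of their change in bond order that the two forming and breaking bonds have made and the synchronicity, all at the transition state. Within the 3-furyl member, B2-O7 is further along than B2-C4 at the transition state of the 3-furyl member. Placed along the path, the transition state is central in both members. At the end of the step, the reaction energy in electronic energy between the separate, relaxed molecules of the two sides at ωB97M-V/def2-TZVP//B3LYP-D3(BJ)/def2-SVP in the gas phase for the 3-furyl member, -12.7 kcal/mol, is higher than that for the ethyl member, -17.1 kcal/mol. At the level of the geometries, the barrier in electronic energy above the reactant at its lowest located minimum at B3LYP-D3(BJ)/def2-SVP in the gas phase for the ethyl member, 10.0 kcal/mol, is lower than that for the 3-furyl member, 16.9 kcal/mol.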